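Which bonds have to be made, and which broken, in `FC(F)(F)/[C:8]([CH:5]=[CH2:6])=[CH:9]\COC/[CH:3]=[CH:2]/F>>FC(F)(F)[C:8]1=[CH:5][CH2:6][C@@H:2](F)[C@@H:3]2COC[C@@H:9]12`? C6-C2 and C9-C3 have to form, and these are the two new bonds. No atom pair in the drawing is parted outright. Even so, the drawn bonds of the chain do not stay as they are: C6-C5 drops to a single bond, C8-C9 drops to a single bond, C2-C3 drops to a single bond, and C5-C8 rises to a double bond. The step drawn here, read from left to right, is an intramolecular Diels-Alder reaction. What else can be read off the drawing? The trifluoromethyl group stands on C8 and the fluorine on C2. C3 and C9 are tied by a chain of methylene, oxygen and methylene, so the new bond between them closes a five-membered ring, while C2, C3, C9, C8, C5 and C6 make up a six-membered ring in the product.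

A sceptic wants to know where any number comes from. The saddle point and the minima on both sides were optimised at B3LYP-D3(BJ)/def2-SVP, and every other level here is a single point on those geometries. The saddle point is trans: there the two rings meet at a reacting carbon-carbon bond, and the two atoms on its carbons that lie in neither ring are on opposite sides of that bond.

How high is the barrier, how much energy does the step release, and how much of each answer depends on the level named? The setting, unless another is named: electronic energy, B3LYP-D3(BJ)/def2-SVP, the gas phase, with a barrier measured from the reactant at its lowest located minimum. On that footing the calculation finds a barrier that comes to 20.5 kcal/mol in electronic energy above the reactant at its lowest located minimum at B3LYP-D3(BJ)/def2-SVP in the gas phase. For the whole step it brings a reaction energy of -41.4 kcal/mol in electronic energy between the reactant and the product, each at its lowest located minimum at B3LYP-D3(BJ)/def2-SVP in the gas phase.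

What happens when only the basis set differs? B3LYP-D3(BJ)/def2-TZVP shares its functional with the geometry's level. The saddle point now stands at a barrier that comes to 23.5 kcal/mol in electronic energy above the reactant at its lowest located minimum at B3LYP-D3(BJ)/def2-TZVP//B3LYP-D3(BJ)/def2-SVP in the gas phase. The two ends of the step are separated by a reaction energy of -35.4 kcal/mol in electronic energy between the reactant and the product, each at its lowest located minimum at B3LYP-D3(BJ)/def2-TZVP//B3LYP-D3(BJ)/def2-SVP in the gas phase. How large is the shift? In electronic energy in the gas phase, the change from B3LYP-D3(BJ)/def2-SVP to B3LYP-D3(BJ)/def2-TZVP//B3LYP-D3(BJ)/def2-SVP raises the barrier, counted from the reactant at its lowest located minimum, by 3.0 kcal/mol.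

And when only the functional differs? ωB97X-D/def2-SVP shares its basis set with the geometry's level. Here the saddle point carries a barrier that comes to 23.8 kcal/mol in electronic energy above the reactant at its lowest located minimum at ωB97X-D/def2-SVP//B3LYP-D3(BJ)/def2-SVP in the gas phase. The step as a whole comes out with a reaction energy of -49.6 kcal/mol in electronic energy between the reactant and the product, each at its lowest located minimum at ωB97X-D/def2-SVP//B3LYP-D3(BJ)/def2-SVP in the gas phase. Against the geometry's own level, in electronic energy in the gas phase, the change from B3LYP-D3(BJ)/def2-SVP to ωB97X-D/def2-SVP//B3LYP-D3(BJ)/def2-SVP raises the barrier, counted from the reactant at its lowest located minimum, by 3.3 kcal/mol.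

One level remains, which differs from the geometry's level in both functional and basis set. Its answer for the saddle point is a barrier that comes to 25.8 kcal/mol in electronic energy above the reactant at its lowest located minimum at M06-2X/def2-TZVP//B3LYP-D3(BJ)/def2-SVP in the gas phase. For the step as a whole it brings a reaction energy of -40.9 kcal/mol in electronic energy between the reactant and the product, each at its lowest located minimum at M06-2X/def2-TZVP//B3LYP-D3(BJ)/def2-SVP in the gas phase. What is the shift this time? In electronic energy in the gas phase, the change from B3LYP-D3(BJ)/def2-SVP to M06-2X/def2-TZVP//B3LYP-D3(BJ)/def2-SVP raises the barrier, counted from the reactant at its lowest located minimum, by 5.3 kcal/mol.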